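`C/[N:6]=[C:5](\O)[NH:1][CH:3]=O`

The ring of atoms in which the bonds change has four members at the saddle point of this step, N1, C3, N6 and C5: `C/[N:6]=[C:5](\O)[NH:1][CH:3]=O>>[H]/[N:1]=[C:5](\O)[N:6](C)[CH:3]=O`. A carbon-nitrogen bond forms, a carbon-nitrogen bond breaks, a carbon-nitrogen single bond becomes a double bond and a carbon-nitrogen double bond becomes a single bond: this step and the other members of its class, steps that start from one molecule, taken from a public data set and computed anew, share this pattern of bonds. The class takes in which changing bonds share an atom and leaves out all else in a structure; in size the members go up to 9 non-hydrogen atoms. The reactant `C/[N:6]=[C:5](\O)[NH:1][CH:3]=O` is a single open-chain molecule built around C5. C5 carries a hydroxyl group and is linked to two nitrogen atoms, by a double bond to N6 and by a single bond to N1. N6 bears a methyl group and no hydrogen. N1 bears one hydrogen and is bonded to C3, the carbon of a formyl group, which holds a hydrogen and a doubly bonded oxygen. Read along the backbone, the atoms C3, N1, C5 and N6 form a chain, with C3 and N6 at its two ends. Reactant and product are isomers, and neither carries a formal charge. C3-N6 forms between the two ends of that chain, and N1-C3 breaks in the same step. N1-C5 rises to a double bond, and C5-N6 drops to a single bond. The product `[H]/[N:1]=[C:5](\O)[N:6](C)[CH:3]=O` has the formyl group on N6, which now bears three single bonds, to the methyl carbon, to C3 and to C5; N1 now bears its hydrogen and a double bond to C5. One level throughout, B3LYP-D3(BJ)/def2-SVP, geometries and harmonic frequencies included; 298.15 K, an ideal gas at 1 atm; in this class one molecule passes through the saddle point; each barrier is taken from the minimum at the reactant end of the path. Three terms lead from the electronic barrier to the free energy of activation: zero-point energy, thermal enthalpy, and minus the temperature times the entropy, each as a change. For this step the calculation gives 40.4 kcal/mol in electronic energy and 39.7 kcal/mol in free energy: its correction is -0.7 kcal/mol. Four in five of 76 counted steps of the class show a correction from -3.2 kcal/mol to -0.7 kcal/mol, median -1.8 kcal/mol; this step's correction lies at the upper end of that range. A margin of 1.4 kcal/mol around the electronic barrier less 1.8 kcal/mol took in at least four in five of these steps: keep it for a further step. 40.4 kcal/mol less 1.8 kcal/mol leaves 38.6 kcal/mol; computed: 39.7 kcal/mol; the gap, 1.1 kcal/mol, lies inside the margin.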